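At the reactant end of the path every bond stands as drawn in `[CH2:3]=[C:1]([CH2:8][Se@@:6](C)=[O:9])OC(=O)OC`. C1 carries the oxygen of the carbonate group and has two carbon neighbours: C3, a methylene carbon joined to it by a double bond, and C8, a methylene carbon joined to it by a single bond. C8 is bonded to Se6, and Se6 holds a methyl group and O9, drawn with a double bond. The atoms C3, C1, C8, Se6 and O9 make up an open chain, with C3 at one end and O9 at the other.

The reaction as drawn is `COC(=O)O[C:1](=[CH2:3])[CH2:8][Se@@:6](C)=[O:9]>>COC(=O)O[C:1]([CH2:3][O:9][Se:6]C)=[CH2:8]`. As drawn, from left to right, this step is a [2,3]-sigmatropic rearrangement of an allylic sulfoxide or selenoxide (the Mislow-Evans type).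

In the product O9 is bonded to both C3 and Se6, and C8 is a methylene carbon on a double bond to C1. Reading the two sides against each other, C3-O9 forms and C8-Se6 breaks. C3-C1 drops to a single bond, C1-C8 rises to a double bond, and Se6-O9 drops to a single bond. The methyl group on Se6 and the carbonate group on C1 stay where they are drawn. In the transition state the reacting atoms form a ring of five atoms.

Here the level is B3LYP-D3(BJ)/def2-SVP in the gas phase, energies are told in electronic energy and a barrier is measured from the minimum at the reactant end of the path, save where something else is named. The charges are IAO charges and the bond orders are of Wiberg's kind, in the IAO basis.

Two distances are the ones to watch along the path: the gap between C3 and O9, where the product has a bond, and the bond between C8 and Se6, which the reactant has. What do these two show on the climb? In the calculation, the point at 25% of the stretch of the path in which the bonds change has an electronic energy at B3LYP-D3(BJ)/def2-SVP in the gas phase of 4.7 kcal/mol above the minimum at the reactant end of the path, with 2.52 Å for C3-O9 (bond order 0.10), 2.19 Å for C8-Se6 (0.67).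

The path has a single stage. Where on it does the transition state lie? The transition state lies at 53% of the stretch of the path in which the bonds change.

How far have the bonds changed at that transition state? At the transition state the two forming and breaking bonds stand, on average, at 41% of their change in bond order; under 40% counts as early and over 60% as late, so it is central; the per cent of the stretch measures something else, the place on the way.

How high does the transition state stand? The climb comes out as a 10.1 kcal/mol barrier above the minimum at the reactant end of the path, in electronic energy at B3LYP-D3(BJ)/def2-SVP in the gas phase. Beside it stands a 19.1 kcal/mol barrier above the minimum at the reactant end of the path, in electronic energy at ωB97M-V/def2-TZVP//B3LYP-D3(BJ)/def2-SVP in the gas phase.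

The same atom pairs, C3 with O9 and C8 with Se6, are the ones to look at on the other side of the transition state. What distances and bond orders do they have there? The calculation has it that the point at 76% of the stretch of the path in which the bonds change has an electronic energy at B3LYP-D3(BJ)/def2-SVP in the gas phase of 2.3 kcal/mol above the minimum at the reactant end of the path, with 1.66 Å for C3-O9 (bond order 0.76), 2.66 Å for C8-Se6 (0.19).

From the point at 76% of that stretch the energy has 21.0 kcal/mol yet to fall to the minimum at the product end of the path. The step as a whole comes out with a -18.7 kcal/mol reaction energy between the minima at the two ends of the path, in electronic energy at B3LYP-D3(BJ)/def2-SVP in the gas phase. On the same geometries the more reliable ωB97M-V/def2-TZVP gives this step a reaction energy of -13.9 kcal/mol.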